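In `C[N:2]1[CH2:1][C@:4](C)(c2cccc(C#N)c2)[C:8]1=O>>C[N:2]=[C:8]=O.C[C:4](c1cccc(C#N)c1)=[CH2:1]` two bonds have to break, C4-C8 and C1-N2. Two ring bonds stay in place and change their character: C4-C1 rises to a double bond in the alkene, and N2-C8 rises to a double bond in the isocyanate.

The reactant `C[N:2]1[CH2:1][C@:4](C)(c2cccc(C#N)c2)[C:8]1=O` is a four-membered ring. N2 carries a methyl group, C8 carries the carbonyl oxygen, C1 is the ring methylene, and C4 carries a methyl group and a benzene ring with a cyano group. N2 and C8 leave as `CN=C=O`, while C1 and C4 leave as `C=C(C)c1cccc(C#N)c1`.

As drawn, from left to right, this step is a [2+2] cycloreversion of a beta-lactam to an alkene and an isocyanate.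

How high is the saddle point between these structures? How much does that height depend on the kind of energy quoted, and on the point from which it is counted? And where does the step end?

The setting, unless another is named: electronic energy, ωB97M-V/def2-TZVP//B3LYP-D3(BJ)/def2-SVP, the gas phase, with a barrier measured from the reactant at its lowest located minimum. The calculation finds a barrier of 59.8 kcal/mol at ωB97M-V/def2-TZVP//B3LYP-D3(BJ)/def2-SVP in the gas phase, in electronic energy, above the reactant at its lowest located minimum for this step.

What becomes of that height once the nuclear motion enters the count? Adding the zero-point term leaves a barrier of 56.8 kcal/mol at ωB97M-V/def2-TZVP//B3LYP-D3(BJ)/def2-SVP in the gas phase, in electronic energy with zero-point energy, above the reactant at its lowest located minimum. Passing on to enthalpy, the step shows a barrier of 57.1 kcal/mol at ωB97M-V/def2-TZVP//B3LYP-D3(BJ)/def2-SVP in the gas phase, in enthalpy, above the reactant at its lowest located minimum. The next kind is free energy, with a barrier of 56.1 kcal/mol at ωB97M-V/def2-TZVP//B3LYP-D3(BJ)/def2-SVP in the gas phase, in free energy (harmonic, 1 atm), above the reactant at its lowest located minimum. The treatment of the low modes is a further choice, and with it the step has a barrier of 56.5 kcal/mol at ωB97M-V/def2-TZVP//B3LYP-D3(BJ)/def2-SVP in the gas phase, in free energy (low modes after Grimme, 1 atm), above the reactant at its lowest located minimum.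

The standard state of a free energy names the reference condition at which each species is taken, and for a dissolved species this is a fixed concentration. In that standard state the harmonic treatment gives a barrier of 56.1 kcal/mol at ωB97M-V/def2-TZVP//B3LYP-D3(BJ)/def2-SVP in the gas phase, in free energy (harmonic, 1 M), above the reactant at its lowest located minimum. The treatment of the low modes gives a barrier of 56.5 kcal/mol at ωB97M-V/def2-TZVP//B3LYP-D3(BJ)/def2-SVP in the gas phase, in free energy (low modes after Grimme, 1 M), above the reactant at its lowest located minimum.

From where is the climb counted? The path has a minimum at its reactant end, and that minimum is a starting point of its own. Counted from it, the step shows a barrier of 58.3 kcal/mol at ωB97M-V/def2-TZVP//B3LYP-D3(BJ)/def2-SVP in the gas phase, in electronic energy, above the minimum at the reactant end of the path.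

Where does the step lead?

The path has a 10.0 kcal/mol reaction energy at ωB97M-V/def2-TZVP//B3LYP-D3(BJ)/def2-SVP in the gas phase, in electronic energy, between the minima at the two ends of the path.

The step also shows a 7.4 kcal/mol reaction energy at B3LYP-D3(BJ)/def2-SVP in the gas phase, in electronic energy, between the minima at the two ends of the path.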